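Which bonds have to be made, and between which labelled atoms? You read that off the labels of the reaction as drawn: `C[C:7]#[N+:9][CH2-:2].C[C:6]#[C:3]c1ccccc1F>>C[C:7]1=[N:9][CH2:2][C:3](c2ccccc2F)=[C:6]1C`. The step drawn here, read from left to right, is a 1,3-dipolar cycloaddition of a nitrile ylide to an alkyne.

On the left you have two molecules. The ylide has a carbon-nitrogen triple bond, with a methyl group on its carbon C7 and a positive formal charge on its nitrogen N9; the negative formal charge stands on the methylene end C2. The alkyne has a methyl group on C6, and on C3 a phenyl ring with a fluorine on the ring carbon next to the point of attachment. On the right you have one molecule, neutral as drawn: a five-membered ring with one nitrogen in it.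

What is new on the product side? C7-C6 forms, joining the ylide's methyl-bearing carbon to the methyl-bearing end of the alkyne. C2-C3 forms, joining the methylene end to the alkyne carbon that bears the fluorinated ring.

And what is gone? You will find no bond of either molecule cut right through. What goes is one bond from each multiple linkage and both formal charges: the carbon-nitrogen triple bond of the ylide is a double bond in the ring, and C6-C3, triple on the left, is a double bond on the right.

The level is B3LYP-D3(BJ)/def2-SVP in the gas phase, for geometries and harmonic frequencies too; in this class two molecules become one; each reaction energy is the difference between the separate, relaxed molecules of the two sides: what the product side has, less what the reactant side has. This step's reaction energy: -91.3 kcal/mol in electronic energy, -85.8 kcal/mol with zero-point energy; the correction is +5.5 kcal/mol. The correction is a change in zero-point energy, the energy that every vibration keeps even at absolute zero: one molecule made from two has more vibrations than the two had together. Over all 22,029 computed steps in which two molecules become one, whatever their class, none larger than 28 non-hydrogen atoms, the median correction is +4.5 kcal/mol, four in five from +3.4 kcal/mol to +5.6 kcal/mol; a step of an unknown class can go by this: add 4.5 kcal/mol to its electronic reaction energy, give or take 1.1 kcal/mol. That margin comes from the classes counted, most of them cycloadditions, and holds less often outside them. Among 296 counted steps of this class the median correction is +5.7 kcal/mol; +5.4 kcal/mol to +6.4 kcal/mol holds four in five; this step's own correction lies inside that range. To estimate the reaction energy with zero-point energy of a further step of this class, add 5.7 kcal/mol to its electronic reaction energy and allow 0.7 kcal/mol, as far as that range reaches from the median; the margins told here describe the correction's spread, not the reaction energy's accuracy. Worked on this step, the rule by the count of molecules gives -86.8 kcal/mol; computed: -85.8 kcal/mol; 1.0 kcal/mol apart, inside the count's margin of 1.1 kcal/mol. With the class's median instead, -91.3 kcal/mol plus 5.7 kcal/mol makes -85.6 kcal/mol, 0.2 kcal/mol away from the computed -85.8 kcal/mol, inside the class's margin of 0.7 kcal/mol; here the class's rule comes nearer.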